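`C[C:5]([CH:1]=[CH2:6])=[CH2:4].N#C[C:3]#[CH:7]>>C[C:5]1=[CH:1][CH2:6][CH:7]=[C:3](C#N)[CH2:4]1`

`C[Si](C)(C)[C:5]([CH:1]=[CH2:6])=[CH2:4].N#C[C:3]#[CH:7]>>C[Si](C)(C)[C:5]1=[CH:1][CH2:6][CH:7]=[C:3](C#N)[CH2:4]1`

The two reactions drawn here belong to one class: read from left to right, each is a Diels-Alder reaction with an alkyne as the dienophile.

One change separates the two structures: C5 carries a methyl group in the methyl member and a trimethylsilyl group, attached through silicon, in the trimethylsilyl member. The rest of the drawing is the same in both. The diene is a four-carbon chain running C4, C5, C1, C6, with C5-C4 and C6-C1 drawn double and C1-C5 drawn single; in the methyl member this molecule is isoprene. The dienophile in both is cyanoacetylene, with C7-C3 as its triple bond, a hydrogen on C7 and the cyano group on C3.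

Two bonds form, C6-C7 and C4-C3, and no link between atoms is lost. C5-C4 drops to a single bond, and so does C6-C1. C1-C5 rises to a double bond. C7-C3 drops to a double bond.

C5 gains no new neighbour. It is an inner carbon of the diene, bonded directly to C4, where a new bond closes, and the changed group sits on it, next to that bond-forming atom.

Each product is a six-membered ring with C1-C5 and C7-C3 as its double bonds and C6 and C4 as its methylene carbons. The cyano group on C3 and the group on C5 have C4 between them.

All barriers here are electronic energies in the gas phase; the energies at both levels rest on the geometries optimised at B3LYP-D3(BJ)/def2-SVP; at 1.0 kcal/mol or less a gap counts as too close to call; either member's barrier starts from the separated molecules. The methyl member comes to a barrier of 13.8 kcal/mol at B3LYP-D3(BJ)/def2-SVP, the trimethylsilyl member to one of 11.5 kcal/mol; the gap is 2.3 kcal/mol, and the lower barrier is the trimethylsilyl member's. At B3LYP-D3(BJ)/def2-TZVP the barrier is 16.1 kcal/mol for the methyl member and 13.8 kcal/mol for the trimethylsilyl member: the trimethylsilyl member has the lower barrier, by 2.3 kcal/mol. From B3LYP-D3(BJ)/def2-SVP to B3LYP-D3(BJ)/def2-TZVP the methyl member's barrier moves by +2.3 kcal/mol and the trimethylsilyl member's by +2.3 kcal/mol; the gap, the trimethylsilyl member's barrier less the methyl member's, stays at -2.3 kcal/mol: unchanged to the tenth. Over 215 counted pairs, made of 239 reactions of this class, the median size of a barrier's move is 2.5 kcal/mol, that of a gap's move 0.2 kcal/mol; 0.5 kcal/mol or less is the move of eight gaps in ten; where the gap is called at B3LYP-D3(BJ)/def2-SVP, in 138 pairs, the order holds at B3LYP-D3(BJ)/def2-TZVP in 124, turns in none and is too close to call in 14; this pair is among those counted. For a further pair of this class, what the gap is at B3LYP-D3(BJ)/def2-SVP serves as the estimate at B3LYP-D3(BJ)/def2-TZVP, and eight of ten stay within 0.5 kcal/mol of that; against a gap's 0.2 kcal/mol, a barrier's own median move is 2.5 kcal/mol: twice as much or more; the 0.5 kcal/mol comes from the spread of the gaps' moves and says nothing of the error of either level. With 0.0 kcal/mol, the move of this pair's gap lies within the allowance of 0.5 kcal/mol; the pair's order holds: the trimethylsilyl member has the lower barrier at B3LYP-D3(BJ)/def2-SVP and at B3LYP-D3(BJ)/def2-TZVP.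

How often such an estimate holds was counted on some computed cases of the class; for further cases it may hold less often.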